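Which bonds change in the step `[BH3-:6][NH3+:4].C/[N:8]=[CH:9]/c1ccoc1>>[BH2:6][NH2:4].C[NH:8][CH2:9]c1ccoc1`, and what barrier does the calculation give for it?

Two bonds have to be made, H4-N8 and H6-C9, and two have to be broken, H4-N4 and B6-H6. As drawn, from left to right, this step is a transfer of two hydrogens from an amine borane to an imine.

The amine borane, `[BH3-:6][NH3+:4]`, consists of B6 and N4 joined by one bond. B6 carries three hydrogens, H6 among them, and a formal negative charge. N4 carries three hydrogens, H4 among them, and a formal positive charge. The imine, `C/[N:8]=[CH:9]/c1ccoc1`, has its double bond between N8 and C9. N8 bears a methyl group and has no hydrogen. C9 bears one hydrogen and a furan ring, attached through a ring carbon that is not adjacent to the ring oxygen. That ring has five atoms, four carbons and one oxygen, and none of them is a reacting atom.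

H4 passes from N4 to N8, and H6 passes from B6 to C9. The hydrogen from the nitrogen of the amine borane thus ends on the nitrogen of the imine, and the hydrogen from boron ends on the carbon of the imine. C9-N8 drops to a single bond. In `[BH2:6][NH2:4]`, B6 and N4 each bear two hydrogens, and neither has a formal charge. New in the amine `C[NH:8][CH2:9]c1ccoc1` are the bonds H4-N8 and H6-C9: N8 now bears the former H4, the methyl group and C9, and C9 bears two hydrogens, N8 and the furan ring.

Barriers from the separated molecules, in electronic energy, in the gas phase, on geometries optimised at B3LYP-D3(BJ)/def2-SVP. At B3LYP-D3(BJ)/def2-SVP this step's barrier is 7.0 kcal/mol, at B3LYP-D3(BJ)/def2-TZVP 11.4 kcal/mol: a move by +4.4 kcal/mol. Over 44 steps of the class, computed alike, that change has a median of +4.4 kcal/mol; its middle eight tenths run from +4.1 kcal/mol to +5.1 kcal/mol: this step lies inside that span. The barrier at B3LYP-D3(BJ)/def2-SVP with the class's median added came within 0.7 kcal/mol of the barrier at B3LYP-D3(BJ)/def2-TZVP in eight of ten or more of these steps: allow for as much on a next step of the class. Held against this step: the sum, 11.4 kcal/mol, lies 0.0 kcal/mol from the barrier at B3LYP-D3(BJ)/def2-TZVP, 11.4 kcal/mol: inside the allowance.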